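In the hydrogen member, `C/[N:4]=[C:5](\C)[O:3][c:7]1ccccc1`, a benzene ring is joined through C7 to O3, O3 is bonded to C5, and C5 carries a methyl group and a double bond to N4, which bears a second methyl group. The step is `C/[N:4]=[C:5](\C)[O:3][c:7]1ccccc1>>C[N:4]([C:5](C)=[O:3])[c:7]1ccccc1`. C7-N4 forms and C7-O3 breaks in the same step, while O3-C5 rises to a double bond and C5-N4 drops to a single bond. The trifluoroacetyl member, `C/[N:4]=[C:5](\C)[O:3][c:7]1ccc(C(=O)C(F)(F)F)cc1`, carries a trifluoroacetyl group on the ring carbon para to C7, where the hydrogen member has a hydrogen atom. That carbon is no reacting atom and is bonded to none: on either side of the ring, two carbons lie between it and C7.

The forecaster reasoned that the ring would take on extra electron density at the positions ortho and para to C7. A group able to drain negative charge from those positions should stabilise the transition state and lower the barrier. The forecaster judged the trifluoroacetyl group a very strong acceptor that could take up the para charge on its carbonyl oxygen. The forecaster expected the reactant to be affected much less than the transition state. The forecaster reasoned that no solvent would smooth the charge separation in these energies. The forecaster concluded that the trifluoroacetyl member would have the lower barrier, and it guessed a definite figure for the gap.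

What follows is electronic energy at ωB97M-V/def2-TZVP on geometries from B3LYP-D3(BJ)/def2-SVP in the gas phase wherever nothing else is named, with each barrier counted from the reactant at its lowest located minimum. The blind forecast that the trifluoroacetyl member would have the lower barrier holds: the barrier in electronic energy above the reactant at its lowest located minimum at ωB97M-V/def2-TZVP//B3LYP-D3(BJ)/def2-SVP in the gas phase for the trifluoroacetyl member, 34.0 kcal/mol, is lower than that for the hydrogen member, 41.1 kcal/mol. On the size of the gap, the blind forecast of 5.0 kcal/mol for the gap by which the trifluoroacetyl member would lie below the other, both barriers taken in electronic energy above the reactant at its lowest located minimum at ωB97M-V/def2-TZVP//B3LYP-D3(BJ)/def2-SVP in the gas phase, came out 2.1 kcal/mol too small. From one member to the other, the barrier in electronic energy above the reactant at its lowest located minimum at ωB97M-V/def2-TZVP//B3LYP-D3(BJ)/def2-SVP in the gas phase of the trifluoroacetyl member lies 7.1 kcal/mol below that of the hydrogen member.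

Each transition state can now be taken bond by bond. By bond order is meant the Wiberg bond order in the IAO basis, at B3LYP-D3(BJ)/def2-SVP. The bond that forms at the ring carbon comes first, the group being para to that very carbon. In the optimised structures, C7-N4 at the transition state of the hydrogen member, 1.83 Å, is longer than that bond at the transition state of the trifluoroacetyl member, 1.76 Å. As for the change in bond order, the share of its change in bond order that C7-N4 has made at the transition state of the hydrogen member, 49%, and that at the transition state of the trifluoroacetyl member, 52%, are about the same.

The bond that breaks at the same carbon is the next to ask about. The calculation finds that C7-O3 at the transition state of the trifluoroacetyl member, 1.61 Å, is shorter than that bond at the transition state of the hydrogen member, 1.71 Å. Its bond order tells this: the share of its change in bond order that C7-O3 has made at the transition state of the hydrogen member, 42%, is larger than that at the transition state of the trifluoroacetyl member, 35%. Within the trifluoroacetyl member, C7-N4 is further along than C7-O3 at the transition state of the trifluoroacetyl member. For the place on the path, the transition state is central in both members.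

The step ends at `C[C:5](=[O:3])[N:4](C)[c:7]1ccccc1` for the hydrogen member and at `C[C:5](=[O:3])[N:4](C)[c:7]1ccc(C(=O)C(F)(F)F)cc1` for the trifluoroacetyl member, with the ring on N4. At that end of the step, the reaction energy in electronic energy between the separate, relaxed molecules of the two sides at ωB97M-V/def2-TZVP//B3LYP-D3(BJ)/def2-SVP in the gas phase for the trifluoroacetyl member, -18.6 kcal/mol, is higher than that for the hydrogen member, -20.1 kcal/mol. For a second pair of barriers, the barrier in electronic energy above the reactant at its lowest located minimum at B3LYP-D3(BJ)/def2-SVP in the gas phase for the hydrogen member, 40.8 kcal/mol, is higher than that for the trifluoroacetyl member, 34.4 kcal/mol.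

How does the C7-O3 distance at the transition state go with the barrier in this pair?

In this pair the lower barrier in electronic energy above the reactant at its lowest located minimum at ωB97M-V/def2-TZVP//B3LYP-D3(BJ)/def2-SVP in the gas phase goes with the shorter C7-O3 distance at the transition state.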